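The bonds to be made in `C/[CH:8]=[N+:4](/C)[O-:3].c1cc(C[C:1]#[CH:9])co1>>C[C@H:8]1[N:4](C)[O:3][CH:9]=[C:1]1Cc1ccoc1` are two, and each joins an end of one molecule to an end of the other: C8-C1 forms between two carbons, and O3-C9 forms between oxygen and carbon. One partner is an open-chain nitrone. Its C8 carries a methyl group and one hydrogen and is doubly bonded to N4; N4 carries a second methyl group and a formal positive charge; O3, singly bonded to N4, carries a formal negative charge. The other partner is a terminal alkyne. Its C9 carries the hydrogen, and its C1 carries a methylene group that links the triple bond to a furan ring, at a ring carbon that is not bonded to the ring oxygen. In the reaction, C8-N4 drops to a single bond and C1-C9 drops to a double bond. The product holds a new ring of five atoms. In that ring C8 is a saturated carbon, N4 is a neutral nitrogen, and O3 bridges N4 and C9.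

A card (the numbers of one class's reactions, counted together) of this reaction's class rests on 39 reactions that we have computed ourselves; each is, as drawn, a 1,3-dipolar cycloaddition of a nitrone to an alkyne; these reactions all pair a nitrone with a terminal alkyne; for each the path counted is the one that bonds the substituted carbon of the alkyne to the carbon end of the dipole. Energies are electronic energies at ωB97M-V/def2-TZVP//B3LYP-D3(BJ)/def2-SVP in the gas phase; a barrier counts from the separated molecules. From 9.1 kcal/mol to 13.7 kcal/mol run the middle eight tenths of the card's barriers; the median of all is 11.8 kcal/mol. As an estimate for a member left out, the median of the others has a mean absolute error of 1.8 kcal/mol; for 62% of the members it lies within two kcal/mol. The estimate for this reaction is 11.6 kcal/mol: the median of the members beside it. This reaction's calculated barrier is 14.5 kcal/mol. This reaction's barrier falls over the upper end of the span of eight of ten of the card's barriers. The estimate stands 2.9 kcal/mol too low, which is larger than the 1.8 kcal/mol that the card errs by on the mean. At the saddle point, C8-C1 spans 2.16 Å to 2.26 Å over the card's middle eight tenths, is estimated at 2.23 Å and calculated at 2.20 Å; O3-C9 spans 1.98 Å to 2.12 Å over the card's middle eight tenths, is estimated at 2.07 Å and calculated at 2.10 Å.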